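Let us start with what the two paths share. Both set out from one molecule, `C[C:6](=[CH2:8])[O:7][CH2:9]/[CH:1]=[CH:5]/C(=O)C(F)(F)F`, and we walk along its chain on the board. C6 carries a methyl group and a double bond to the methylene end C8. C6 is also joined to O7, O7 to the methylene carbon C9, and C9 to C1. C1 is double-bonded to C5, and C5 carries a carbonyl group with a trifluoromethyl group on it. Now we bend the chain round until C8 meets C5. Counting C8, C6, O7, C9, C1 and C5, we have six atoms in the loop.

Next we mark the changes, one bond at a time. C8-C5 forms. O7-C9 breaks. C6-O7 rises to a double bond. C9-C1 rises to a double bond. C8-C6 drops to a single bond. C1-C5 drops to a single bond. Written out in full, the change is `C[C:6](=[CH2:8])[O:7][CH2:9]/[CH:1]=[CH:5]/C(=O)C(F)(F)F>>C[C:6]([CH2:8][C@H:5](C(=O)C(F)(F)F)[CH:1]=[CH2:9])=[O:7]`. A new carbonyl group stands at C6, and C1 and C9 now make up a vinyl group on C5.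

Where, then, is the fork, if every path makes and breaks the same bonds? It lies in the shape of the transition state. The reacting atoms form a ring of six atoms, a chair on one path and a boat on the other, and in both the carbonyl group on C5 is s-cis to the C1-C5 double bond. The two products are drawn as mirror images, `C=C[C@H](CC(C)=O)C(=O)C(F)(F)F` for the chair path and `C=C[C@@H](CC(C)=O)C(=O)C(F)(F)F` for the boat path, but the starting molecule is achiral, so each path gives both.

We need one convention before we go on: by bond order is meant the Wiberg bond order in the IAO basis, at B3LYP-D3(BJ)/def2-SVP. That gives us a few open questions for the board. At each saddle point, which has come further, the bond that is breaking or the bond that is forming? How high does each saddle point stand above the shared starting molecule? And what separates the two shapes once the heights are known?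

We take the chair first and look at the two bonds that change outright. Here at the chair transition state, O7-C9 is further along than C8-C5. Then we go back to the start and walk up the boat path with the same question in hand. Here at the boat transition state, O7-C9 is further along than C8-C5.

Now for the heights, and for how we count them: energies are given in electronic energy at ωB97M-V/def2-TZVP//B3LYP-D3(BJ)/def2-SVP in the gas phase, unless something else is named, and a barrier is counted from the reactant at its lowest located minimum. With one zero for both paths, we can put the two saddle points on a single scale. Going from the chair path to the boat path raises the barrier in electronic energy above the reactant at its lowest located minimum at ωB97M-V/def2-TZVP//B3LYP-D3(BJ)/def2-SVP in the gas phase by 3.2 kcal/mol, from 34.3 kcal/mol to 37.5 kcal/mol. With both heights on the board, the chair path is favoured over the boat path, of the paths computed.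

What about the far side of the two saddle points, where the products lie? In the calculation, the reaction energy in electronic energy between the separate, relaxed molecules of the two sides at ωB97M-V/def2-TZVP//B3LYP-D3(BJ)/def2-SVP in the gas phase on the chair path, -17.3 kcal/mol, and that on the boat path, -17.3 kcal/mol, are about the same.

Let us now put the two transition states side by side, one question at a time. How evenly do the changing bonds move at each one? The synchronicity at the boat transition state, 0.61, is smaller than that at the chair transition state, 0.69. Where on the path does each saddle point stand? Here the calculation tells us that the transition state is central in both paths. And how do the two shapes compare, bond by bond, in their progress? On that, the two paths are about the same in the mean share of their change in bond order that the two forming and breaking bonds have made, the share of its change in bond order that C8-C5 has made and the share of its change in bond order that O7-C9 has made, all at the transition state.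

One more line goes on the board, with the two heights read at the level used for the structures themselves. There, the barrier in electronic energy above the reactant at its lowest located minimum at B3LYP-D3(BJ)/def2-SVP in the gas phase on the boat path, 30.0 kcal/mol, is higher than that on the chair path, 27.9 kcal/mol.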